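`C[C:4]#[N+:5][N-:1][C:3](c1ccc(F)cc1)=[CH2:6]`

The bonds that have to be made and broken, C4-C6, C3-C6, C4-N5 and N1-C3, are all read from the labelled reaction `C[C:4]#[N+:5][N-:1][C:3](c1ccc(F)cc1)=[CH2:6]>>C[C:4]1=[N:5][N:1]=[C:3](c2ccc(F)cc2)[CH2:6]1`. As drawn, from left to right, this step is a 1,5-electrocyclisation of an N-vinyl nitrile imine. The reactant is `C=C([N-][N+]#CC)c1ccc(F)cc1`, and the product is `CC1=NN=C(c2ccc(F)cc2)C1`. The product is a five-membered ring with two adjacent nitrogen atoms.

Take the labelled chain of the reactant from one end. C4 is joined by a triple bond to N5, N5 by a single bond to N1, N1 by a single bond to C3, and C3 by a double bond to C6. N5 carries the formal positive charge and N1 the formal negative charge. That makes five atoms in a row, with C4 and C6 at the two ends.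

C4-C6 is the one new bond: it forms between those two ends, so the chain closes. No bond breaks as drawn. C3-C6 drops to a single bond, and N1-C3 rises to a double bond. C4-N5 goes from the triple bond of the reactant to the double bond of the product. N1-N5 is drawn single on both sides of the arrow, and the product carries no formal charges.

Now the groups at these atoms. C4 bears a methyl group and no hydrogen, and the methyl group stays on it through the step. C6 is a methylene end with two hydrogen atoms and no other substituent; in the product it is the ring methylene between C3 and C4. The new bond thus makes the carbon with the methyl group a ring neighbour of the methylene carbon. C3, the neighbour of C6 in the chain, bears a para-fluorophenyl group, and that group stays on C3 while the double bond of C3 moves from C6 to N1. The fluorine stands on the aromatic ring, para to the carbon attached to C3. N1 and N5 bear no substituent in either structure, and no hydrogen atom shifts from one atom to another as drawn.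

A bond's progress is the share made of its change in Wiberg bond order from end to end of the path; the energies, electronic, in the gas phase, at B3LYP-D3(BJ)/def2-SVP, count from the minimum at the reactant end of the path. 16.8 kcal/mol up to the saddle point, -41.7 kcal/mol from end to end of the path. At the saddle point C4-C6 measures 2.42 Å (bond order 0.31). At the saddle point the forming bond has come 25% of its way; its class, 104 steps computed alike, has a median of 26%, with eight of ten from 25% to 28%: this step lies at the lower edge of that span, within a point of its end. These steps split at their median reaction energy, -39.9 kcal/mol: the more downhill half has its saddle points at a median of 26%, the other half at 27%: within a point of each other: in this class the two halves do not part; this step is of the more downhill half. Beside two other classes computed alike, from the most downhill on, each with its median reaction energy and the median of how far the bonds have come at its saddle points: this step's own class, 104 steps: -39.9 kcal/mol, 26%; 32 steps of the kind a cycloreversion of a primary ozonide to a carbonyl oxide and a carbonyl compound: -10.1 kcal/mol, 54%; 53 steps of the kind a [2+2] cycloreversion of a 4-alkylidene beta-lactone to two ketenes: +24.5 kcal/mol, 57%. Within 2 points of the median of this step's class: there lie eight of ten or more of its steps, and so much a next step of the class has to allow for. On the same geometries the more reliable ωB97M-V/def2-TZVP gives this step a reaction energy of -52.1 kcal/mol. At ωB97M-V/def2-TZVP the median reaction energy for this step's class would be about -51 kcal/mol in place of -39.9 kcal/mol.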